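What does "the barrier" mean for this step, and how high is it?

Look at the drawing first: `CC(C)(C)/[CH:7]=[CH:5]/[CH2:9][B:3](C)C>>CC(C)(C)[C@@H:7]([B:3](C)C)[CH:5]=[CH2:9]`. On the left, B3 carries two methyl groups and sits on the methylene carbon C9, while C7 bears the tert-butyl group. Between them stands C5, which is double-bonded to C7. On the right, B3 sits on C7 beside the tert-butyl group, and C9 is a methylene end. So the B3-C7 bond forms, the B3-C9 bond breaks, C9-C5 rises to a double bond and C5-C7 drops to a single bond.

As drawn, from left to right, this step is a 1,3-borotropic shift of an allylboron compound.

Before any number, here is what one would expect from the structures alone. The forecaster reasoned that the empty orbital on boron would bridge both ends of the allyl unit and make the shift easy. The forecaster expected the tert-butyl group on C7 to raise the barrier somewhat above the unsubstituted parent. It judged that the two methyl groups on boron would do little. For the reaction energy, the forecaster reasoned that losing alkene substitution would cost energy. It thought that boron beside the tert-butyl group would add a further cost. It thought that a secondary boron-carbon bond would offer only marginal compensation. It concluded that the product should lie above the reactant.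

Now we need a frame for the numbers: unless something else is named, an energy here is an electronic energy at ωB97M-V/def2-TZVP on geometries from B3LYP-D3(BJ)/def2-SVP in the gas phase, and a barrier is counted from the reactant at its lowest located minimum. The calculation gives a 13.1 kcal/mol barrier in electronic energy above the reactant at its lowest located minimum at ωB97M-V/def2-TZVP//B3LYP-D3(BJ)/def2-SVP in the gas phase. The blind forecast of 15.0 kcal/mol for the barrier in electronic energy above the reactant at its lowest located minimum at ωB97M-V/def2-TZVP//B3LYP-D3(BJ)/def2-SVP in the gas phase lies 1.9 kcal/mol over the calculated value and counts as a hit.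

That is one way to quote the climb, so keep those geometries and change only the method. With the saddle point and the minima on both sides kept as optimised at B3LYP-D3(BJ)/def2-SVP, the barrier in electronic energy above the reactant at its lowest located minimum in the gas phase comes to 15.8 kcal/mol at B3LYP-D3(BJ)/def2-SVP, 17.6 kcal/mol at B3LYP-D3(BJ)/def2-TZVP, 12.0 kcal/mol at M06-2X/6-311+G(d,p), 12.5 kcal/mol at ωB97X-D/def2-SVP and 13.1 kcal/mol at ωB97M-V/def2-TZVP. Take the shifts one at a time. In electronic energy in the gas phase, the change from B3LYP-D3(BJ)/def2-SVP to B3LYP-D3(BJ)/def2-TZVP//B3LYP-D3(BJ)/def2-SVP raises the barrier, counted from the reactant at its lowest located minimum, by 1.8 kcal/mol. Next, in electronic energy in the gas phase, the change from B3LYP-D3(BJ)/def2-SVP to M06-2X/6-311+G(d,p)//B3LYP-D3(BJ)/def2-SVP lowers the barrier, counted from the reactant at its lowest located minimum, by 3.8 kcal/mol. Then, in electronic energy in the gas phase, the change from B3LYP-D3(BJ)/def2-SVP to ωB97X-D/def2-SVP//B3LYP-D3(BJ)/def2-SVP lowers the barrier, counted from the reactant at its lowest located minimum, by 3.3 kcal/mol.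

Where does the step lead? The step carries a 3.8 kcal/mol reaction energy in electronic energy between the minima at the two ends of the path at ωB97M-V/def2-TZVP//B3LYP-D3(BJ)/def2-SVP in the gas phase. The step also carries a 4.6 kcal/mol reaction energy in electronic energy between the minima at the two ends of the path at B3LYP-D3(BJ)/def2-SVP in the gas phase. Its two sides show a 3.9 kcal/mol reaction energy in electronic energy between the separate, relaxed molecules of the two sides at ωB97M-V/def2-TZVP//B3LYP-D3(BJ)/def2-SVP in the gas phase. The blind forecast of 4.0 kcal/mol for the reaction energy in electronic energy between the separate, relaxed molecules of the two sides at ωB97M-V/def2-TZVP//B3LYP-D3(BJ)/def2-SVP in the gas phase lies 0.1 kcal/mol over the calculated value and counts as a hit.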